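Put the two structures side by side and the forecaster thought at once of a shift around six carbons, in which a diene would rearrange into itself. We have `Clc1ccc([C:7]([CH2:6][CH2:9][CH:4]=[CH2:1])=[CH2:3])cc1` on the left and `Clc1ccc([C:7](=[CH2:6])[CH2:3][CH2:1][CH:4]=[CH2:9])cc1` on the right. Let us read what is drawn. C7 carries the chlorophenyl ring, and it is doubly bonded to C3 and singly bonded to C6. C6 is joined to C9, C9 to C4, and C4 is doubly bonded to C1. On the right the chain is threaded the other way round. The bond C1-C3 forms. The bond C9-C6 breaks. C4-C9 rises to a double bond, and C6-C7 rises to a double bond as well. C1-C4 drops to a single bond, and C7-C3 drops to a single bond. Without the labels the two drawings are one and the same molecule.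

From that identity the forecaster reasoned that nothing would tip the step toward either end. It therefore expected a saddle point placed centrally between the two minima. The forecaster pictured a chair of six carbons with the two partial bonds running roughly parallel. It reasoned that the aryl group on an inner carbon of the array would stabilise the delocalised saddle point by conjugation, and that this should take something off the barrier of the unsubstituted diene. The forecaster argued that the same group should pull the structure toward a tighter arrangement. It expected the two partial bonds to be almost equal in length, since the terminal carbons are unsubstituted, and it guessed that the forming one would be marginally the shorter.

Now we go to the optimised saddle point, bond by bond. The reacting atoms form a ring of six atoms there, in a chair. For the new bond we find C1-C3 at 1.80 Å at the transition state, on its way to C1-C3 at 1.54 Å at the product end of the path. On this distance, the blind forecast of 2.00 Å for C1-C3 at the transition state is 0.20 Å longer than the calculated value. The old bond begins as C9-C6 at 1.54 Å at the reactant end of the path, and in the chair we meet C9-C6 at 1.79 Å at the transition state. The forecast of 2.02 Å for C9-C6 is 0.23 Å longer than the calculated value.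

Lengths are one way to ask how much bonding there is across each gap; bond orders are another. A word on conventions: the bond orders are of Wiberg's kind, in the IAO basis and the charges are IAO charges, at B3LYP-D3(BJ)/def2-SVP. Across the two gaps the calculation finds a bond order of 0.67 for C1-C3 at the transition state and a bond order of 0.69 for C9-C6. Along the two three-carbon arms we read a bond order of 1.32 for C1-C4 and a bond order of 1.30 for C4-C9 on the arm that has no substituent. The arm that bears the aryl group has a bond order of 1.26 for C7-C3 and a bond order of 1.25 for C6-C7. How far along is all this? Bond by bond, C1-C3 has made 68% of its change in bond order, while C9-C6 has made 31% of its change in bond order. In the mean, the two forming and breaking bonds have made 49% of their change in bond order on average. That brings us to where the saddle point lies on the path: the blind forecast that the transition state would be central holds: the saddle point is central.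

What remains is the height of the climb, and we need a convention for energies too: the level is ωB97M-V/def2-TZVP//B3LYP-D3(BJ)/def2-SVP in the gas phase and the energies are given in electronic energy, unless something else is named; a barrier is counted from the minimum at the reactant end of the path. The two ends of the path are linked by a reaction energy of 0.0 kcal/mol in electronic energy between the minima at the two ends of the path at ωB97M-V/def2-TZVP//B3LYP-D3(BJ)/def2-SVP in the gas phase. The functional used for the geometry itself yields a barrier of 29.9 kcal/mol in electronic energy above the minimum at the reactant end of the path at B3LYP-D3(BJ)/def2-SVP in the gas phase. A single point on the same structures with another functional yields a barrier of 34.6 kcal/mol in electronic energy above the minimum at the reactant end of the path at ωB97X-D/6-311+G(d,p)//B3LYP-D3(BJ)/def2-SVP in the gas phase. Our reference level leaves us with a barrier of 36.5 kcal/mol in electronic energy above the minimum at the reactant end of the path at ωB97M-V/def2-TZVP//B3LYP-D3(BJ)/def2-SVP in the gas phase. Concerning that height, the blind forecast of 30.5 kcal/mol for the barrier in electronic energy above the minimum at the reactant end of the path at ωB97M-V/def2-TZVP//B3LYP-D3(BJ)/def2-SVP in the gas phase lies 6.0 kcal/mol under the calculated value.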